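`F[C:6]1=[CH:4][C@@H:9](c2ccccc2)[N:7]=[N:2][CH2:5]1>>F[C:6](/[CH:4]=[CH:9]/c1ccccc1)=[CH2:5].[N:7]#[N:2]`

`O=C[C:6]1=[CH:4][C@H:9](c2ccccc2)[N:7]=[N:2][CH2:5]1>>O=C[C:6](/[CH:4]=[CH:9]/c1ccccc1)=[CH2:5].[N:7]#[N:2]`

Each of the two reactions drawn here, read from left to right, is a retro-Diels-Alder loss of dinitrogen from a 3,6-dihydropyridazine to a diene.

One change separates the two structures: the fluoro member carries a fluorine on C6, and the formyl member carries a formyl group there. Each reactant is a six-membered ring running C6, C4, C9, N7, N2, C5 and back to C6. It has double bonds at C4-C6 and N2-N7, a methylene at C5 and a phenyl group on C9.

In both members, C9-N7 and C5-N2 break, and no bond forms between atoms that were apart. Among the bonds that remain, C4-C6 drops to a single bond, while C9-C4 and C6-C5 each rise to a double bond. N2-N7 becomes a triple bond.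

The changed group sits on C6, an atom that neither gains nor loses a neighbour. C6 stands directly next to C5, one of the two carbons whose bonds to nitrogen break.

The products are dinitrogen, made of N2 and N7, and an open-chain diene. In that diene, C5 is a terminal methylene on C6, C6 is joined to C4, and the phenyl group stays on C9, with the C9-C4 double bond drawn trans. The fluoro member's diene has fluorine on C6, and the formyl member's has the formyl group.

Either member's barrier starts from the reactant at its lowest located minimum; the kind of energy and the level stay the same throughout: electronic energy, at B3LYP-D3(BJ)/def2-SVP; no structure is optimised anew in the solvent model: the geometries are the gas-phase ones; no lower barrier is named where the two lie within 1.0 kcal/mol.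

The fluoro member's barrier stands at 7.2 kcal/mol and the formyl member's at 4.4 kcal/mol in the gas phase; the formyl member's is the lower by 2.8 kcal/mol.

The fluoro member comes to a barrier of 7.4 kcal/mol in a conductor-like polarizable continuum model of toluene, the formyl member to one of 4.7 kcal/mol; between the two lies a gap of 2.7 kcal/mol, the formyl member being the lower.

The change from the gas phase to the conductor-like model of toluene moves the fluoro member's barrier by +0.2 kcal/mol and the formyl member's by +0.3 kcal/mol; the formyl member's barrier less the fluoro member's makes a gap of -2.8 kcal/mol before the change and of -2.7 kcal/mol after, a move of 0.1 kcal/mol.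

For the 315 pairs counted in this class, which 253 reactions make up, a single barrier moves by a median of 1.1 kcal/mol, the gap of a pair by a median of 0.2 kcal/mol, signs left aside; eight of ten gaps keep within 0.4 kcal/mol; of the 144 pairs whose gap is called in the gas phase, the order is kept in the conductor-like model of toluene by 127, turned round by none and too close to call for 17; this pair is among those counted.

Turning to a further pair of the class, the gap in the conductor-like model of toluene is usually found within 0.4 kcal/mol of the gap in the gas phase; a barrier by itself moves by 1.1 kcal/mol in the median, at least twice as far as a gap (0.2 kcal/mol); none of these numbers says how accurate the continuum model is.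

This pair's own move of the gap, 0.1 kcal/mol, lies within the 0.4 kcal/mol of eight in ten; and the order stands: the lower barrier is the formyl member's in the gas phase and in the conductor-like model of toluene.

How often such an estimate holds was counted on some computed cases of the class; for further cases it may hold less often.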